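How far does the barrier of `C/[CH:7]=[C:1](\C)C[NH:5][C:4](=O)O>>C[CH:7]([C:4](=O)O)[C:1]1(C)C[NH:5]1` depend on the kind of calculation used, and what does that say for a next step of its sort?

The bonds to make are C4-C7 and N5-C1, and the bond to break is N5-C4. A carbon-carbon bond forms, a carbon-nitrogen bond forms, a carbon-nitrogen bond breaks and a carbon-carbon double bond becomes a single bond: this step and the other members of its class, steps that start from one molecule, taken from two public data sets and computed anew, share this pattern of bonds. The sorting looks at the changing bonds and at which of them share an atom, at nothing beyond in the molecule; the members hold up to 10 non-hydrogen atoms.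

Start with the reactant, an open chain. C7 and C1 are the two ends of its carbon-carbon double bond. C7 carries one hydrogen and a methyl group, and C1 carries a second methyl group and a methylene carbon. That methylene carbon is bonded to N5, a nitrogen with one hydrogen. N5 is bonded in turn to C4, the carbon of a carboxyl group with its doubly bonded oxygen and its hydroxyl group. C1-C7 drops to a single bond in this step. At the saddle point the reacting atoms C1, C7, C4 and N5 form a ring of four atoms. The product has a three-membered ring of C1, N5 and the methylene carbon, and within that ring C1 bears a methyl group and C7 as its outside bonds. C7 now bears the carboxylic acid group through C4, beside its methyl group and hydrogen.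

Geometries from B3LYP-D3(BJ)/def2-SVP; on them electronic energies in the gas phase, barriers from the minimum at the reactant end of the path. From M06-2X/def2-TZVP to ωB97M-V/def2-TZVP this step's barrier goes from 75.5 kcal/mol to 73.8 kcal/mol: by -1.7 kcal/mol. Of its class 182 steps are computed alike: for them that move has a median of -1.1 kcal/mol, and eight of ten lie between -2.2 kcal/mol and -0.2 kcal/mol: this step lies inside that span. What to allow for on a next step of this class computed alike: 1.1 kcal/mol around the barrier at M06-2X/def2-TZVP with the class's median added, as in eight of ten or more of these steps. Taken as it is, this step's barrier at M06-2X/def2-TZVP misses the one at ωB97M-V/def2-TZVP by 1.7 kcal/mol; with the median added it reads 74.4 kcal/mol and misses by 0.6 kcal/mol: within the allowance. This step is itself among the 182 steps counted.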